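`C[N+:6]([C-:5](Cl)[CH:4]=[CH2:1])=[CH2:2]`

C2-C1, N6-C2, C4-C1, C5-C4: which of these bonds have to be made or broken in `C[N+:6]([C-:5](Cl)[CH:4]=[CH2:1])=[CH2:2]>>C[N:6]1[C:5](Cl)=[CH:4][CH2:1][CH2:2]1`? As drawn, from left to right, this step is a 1,5-electrocyclisation of a C-vinyl azomethine ylide.

C2-C1 is the new bond on the product side. No pair of atoms loses its link: N6-C2 drops to a single bond, C4-C1 drops to a single bond, and C5-C4 rises to a double bond.

What is the molecule on the left? It is an open chain. N6 bears the formal positive charge and a methyl group, and it is double-bonded to the methylene end C2. C5 bears the formal negative charge and a chlorine, and it links N6 to C4, which bears one hydrogen and is double-bonded to the methylene end C1.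

And the molecule on the right? It is a neutral five-membered ring with one nitrogen. Its atoms run N6, C5, C4, C1, C2, and C1 and C2 are its two adjacent methylene groups.

Electronic energies in the gas phase are used throughout; only the level of the energy changes: the geometries are those of B3LYP-D3(BJ)/def2-SVP; by reaction energy is meant the difference between the reactant and the product, each at its lowest located minimum.

At B3LYP-D3(BJ)/def2-SVP this step's reaction energy is -37.5 kcal/mol; at B3LYP-D3(BJ)/def2-TZVP it is -34.8 kcal/mol; the shift is +2.7 kcal/mol.

Among the 124 steps counted for this class, the median shift is +2.9 kcal/mol and eight of ten fall between +2.3 kcal/mol and +3.9 kcal/mol; this step is among those counted and lies inside that span.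

As to a further step of the class, the reaction energy at B3LYP-D3(BJ)/def2-TZVP is estimated as the one at B3LYP-D3(BJ)/def2-SVP plus 2.9 kcal/mol, usually to within 1.0 kcal/mol (how far the span above reaches from its median); such a margin covers the move from one level to the other and says nothing of the error left at the second.

Worked on this step, -37.5 kcal/mol plus 2.9 kcal/mol makes -34.6 kcal/mol, against -34.8 kcal/mol at B3LYP-D3(BJ)/def2-TZVP, 0.2 kcal/mol away, inside the margin.

How often such an estimate holds was counted on some computed cases of the class; for further cases it may hold less often.

With the geometries unchanged, a better level, ωB97M-V/def2-TZVP, gives this step a reaction energy of -45.3 kcal/mol.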